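At the reactant end of the path stand two molecules, an amine borane and an imine, and the step is drawn as `C1CC1[NH2+:9][BH3-:6].Clc1ccc([N:1]=[CH2:4])cc1>>C1CC1[NH:9][BH2:6].Clc1ccc([NH:1][CH3:4])cc1`. The step drawn here, read from left to right, is a transfer of two hydrogens from an amine borane to an imine. The amine borane is built on a three-membered carbon ring. That ring is bonded to N9, which also holds H9 and one other hydrogen and is joined to B6. Besides N9, B6 holds H6 and two other hydrogens. As drawn, N9 carries the formal positive charge and B6 the formal negative one. In the imine, N1 is double-bonded to the methylene carbon C4 and single-bonded to a benzene ring with a chlorine opposite N1. The chlorine and both rings hold none of the bonds that form or break.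

Across the arrow, H9 passes from N9 to N1, and H6 passes from B6 to C4. Two bonds form, H9-N1 and H6-C4, and two break, H9-N9 and B6-H6. C4-N1 drops to a single bond, and C4 carries three hydrogens on the right. N9 and B6 stay joined, and on the right both are neutral as drawn. One hydrogen thus travels between two nitrogens, the other from boron to carbon.

Throughout, the level is B3LYP-D3(BJ)/def2-SVP in the gas phase, the energies are given in electronic energy and a barrier is counted from the complex of the two partners, unless something else is named. The bond orders are of Wiberg's kind, in the IAO basis and the charges are IAO charges. The atoms to watch are H9 and H6, with their bonds to N1, C4, N9 and B6. The point at 24% of the stretch of the path in which the bonds change has an electronic energy at B3LYP-D3(BJ)/def2-SVP in the gas phase of 8.8 kcal/mol above the complex of the two partners, with 1.67 Å for H9-N1 (bond order 0.14), 1.76 Å for H6-C4 (0.15), 1.06 Å for H9-N9 (0.74), 1.25 Å for B6-H6 (0.80).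

How high is the barrier? The calculation gives a barrier that comes to 12.6 kcal/mol in electronic energy above the complex of the two partners at B3LYP-D3(BJ)/def2-SVP in the gas phase, and beside it stands a barrier that comes to 17.9 kcal/mol in electronic energy above the complex of the two partners at ωB97M-V/def2-TZVP//B3LYP-D3(BJ)/def2-SVP in the gas phase. Where does the transition state lie? 46% of the stretch of the path in which the bonds change lies before the transition state. The four forming and breaking bonds have made 38% of their change in bond order at the transition state, on average: by that measure (under 40% early, over 60% late) it is early; where it lies on the way, in per cent of the stretch, is another measure. The path has a single stage.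

H9-N1, H6-C4, H9-N9 and B6-H6 are the bonds to read once more. The point at 99% of the stretch of the path in which the bonds change has an electronic energy at B3LYP-D3(BJ)/def2-SVP in the gas phase of 18.3 kcal/mol below the complex of the two partners, with 1.02 Å for H9-N1 (bond order 0.88), 1.11 Å for H6-C4 (0.87), 2.15 Å for H9-N9 (0.02), 1.91 Å for B6-H6 (0.07). From the point at 99% of that stretch the energy has 12.1 kcal/mol yet to fall to the minimum at the product end of the path. The step has a reaction energy of -30.4 kcal/mol in electronic energy between the minima at the two ends of the path at B3LYP-D3(BJ)/def2-SVP in the gas phase.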